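`C[C:2]#[N+:9][S-:7].N#CC/[N:6]=[CH:3]/c1ccccc1`

Right, what is drawn? One partner is a short chain of three atoms: C2, N9, S7. C2 carries a methyl group. N9 carries a formal positive charge and S7 a formal negative charge. S7 is the terminal atom of the chain, with nothing else on it. The other partner has a double bond between C3 and N6. C3 carries a phenyl group and one hydrogen. N6 carries a methylene group, and that methylene carries a cyano group. I write the step out in full: `C[C:2]#[N+:9][S-:7].N#CC/[N:6]=[CH:3]/c1ccccc1>>C[C:2]1=[N:9][S:7][N:6](CC#N)[C@@H:3]1c1ccccc1`. The step drawn here, read from left to right, is a 1,3-dipolar cycloaddition of a nitrile sulfide to an imine. This way round is computed here as a rival to the other one; whether partners of these two kinds take it in an experiment is not said here.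

Now I count what changes. C2 has to bond to C3. S7 has to bond to N6. Two bonds form, C2-C3 and S7-N6. The product is a five-membered ring. Its members are C2, N9, S7, N6 and C3. C3-N6 is drawn double on the left and single on the right, so it drops to a single bond. C2-N9 is drawn triple on the left and double on the right. The formal charges on N9 and S7 are gone on the right. The methyl group on C2, the phenyl group on C3 and the cyano group stay as they are in the drawing.

That is all the drawing gives me. I want the path now, and I take my questions where they arise. I fix my terms for it: energies are given in electronic energy at B3LYP-D3(BJ)/def2-SVP in the gas phase, unless something else is named, and a barrier is counted from the complex of the two partners. The bond orders are of Wiberg's kind, in the IAO basis and the charges are IAO charges.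

I start at the reactant end and keep my eye on C2-C3 and S7-N6. In the calculation, at 26% of the stretch of the path in which the bonds change the electronic energy at B3LYP-D3(BJ)/def2-SVP in the gas phase is 14.7 kcal/mol above the complex of the two partners, with C2-C3 at 2.32 Å (bond order 0.16), S7-N6 at 2.61 Å (0.16). Where does the transition state lie? The transition state comes at 46% of the stretch of the path in which the bonds change. How far have the two forming bonds come at that point? The two forming bonds have made 40% of their change in bond order at the transition state, on average: by that measure (under 40% early, over 60% late) it is central; where it lies on the way, in per cent of the stretch, is another measure. And how high is the pass? The calculation gives an 18.9 kcal/mol barrier in electronic energy above the complex of the two partners at B3LYP-D3(BJ)/def2-SVP in the gas phase. Beside it stands a 21.1 kcal/mol barrier in electronic energy above the complex of the two partners at ωB97M-V/def2-TZVP//B3LYP-D3(BJ)/def2-SVP in the gas phase. The path runs in one stage.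

Next I read C2-C3 and S7-N6 again. Computed, at 76% of the stretch of the path in which the bonds change the electronic energy at B3LYP-D3(BJ)/def2-SVP in the gas phase is 6.0 kcal/mol above the complex of the two partners, with C2-C3 at 1.64 Å (bond order 0.85), S7-N6 at 2.24 Å (0.69). The point at 76% of that stretch is not the path's end: its energy stands 18.4 kcal/mol above the minimum at the product end of the path. The step comes out with a reaction energy of -12.4 kcal/mol in electronic energy between the minima at the two ends of the path at B3LYP-D3(BJ)/def2-SVP in the gas phase. On the same geometries the more reliable ωB97M-V/def2-TZVP gives this step a reaction energy of -23.7 kcal/mol.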